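A: Read the drawing first: `COC[N+:6](=[CH2:3])[CH-:8]/[CH:1]=[C:2](/C)[CH3:5]>>COC[N:6]([CH3:3])/[CH:8]=[CH:1]\[C:2](C)=[CH2:5]`. N6 bears a methoxymethyl group and is double-bonded to the methylene carbon C3, and it carries the formal plus charge. Its other carbon neighbour, C8, carries the formal minus charge and is joined to C1, which is double-bonded to C2. C2 bears two methyl groups, and one of them is C5, the carbon that holds H5.

B: What has to change?

A: H5-C5 breaks and H5-C3 forms. In the same step C5-C2 rises to a double bond, C1-C8 rises to a double bond, C2-C1 drops to a single bond and N6-C3 drops to a single bond.

A: As drawn, from left to right, this step is a [1,6] shift of hydrogen from a methyl group, cis to the dipole on the far carbon of the vinyl group, to the methylene end of a vinyl azomethine ylide, giving an N-methyl-1-aminodiene.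

B: How high is the climb? And when someone quotes "the barrier", which number is meant: which kind of energy, which level, which medium?

A: Let us fix a convention: unless the sentence names something else, read every energy as electronic energy at ωB97M-V/def2-TZVP on geometries from B3LYP-D3(BJ)/def2-SVP in the gas phase and every barrier as measured from the reactant at its lowest located minimum. The calculation places this step at a barrier of 8.5 kcal/mol in electronic energy above the reactant at its lowest located minimum at ωB97M-V/def2-TZVP//B3LYP-D3(BJ)/def2-SVP in the gas phase.

B: Now add zero-point energy.

A: That term brings us to a barrier of 6.9 kcal/mol in electronic energy with zero-point energy above the reactant at its lowest located minimum at ωB97M-V/def2-TZVP//B3LYP-D3(BJ)/def2-SVP in the gas phase.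

B: Enthalpy?

A: Here the step has a barrier of 6.0 kcal/mol in enthalpy above the reactant at its lowest located minimum at ωB97M-V/def2-TZVP//B3LYP-D3(BJ)/def2-SVP in the gas phase.

B: And what is the free energy of activation?

A: It is the quantity that enters the rate constant of transition state theory. For this step the calculation yields a barrier of 8.2 kcal/mol in free energy (harmonic, 1 atm) above the reactant at its lowest located minimum at ωB97M-V/def2-TZVP//B3LYP-D3(BJ)/def2-SVP in the gas phase.

B: What about the treatment of the low modes?

A: Treating them differently gives a barrier of 7.9 kcal/mol in free energy (low modes after Grimme, 1 atm) above the reactant at its lowest located minimum at ωB97M-V/def2-TZVP//B3LYP-D3(BJ)/def2-SVP in the gas phase.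

B: And the standard state?

A: Changing it gives a barrier of 8.2 kcal/mol in free energy (harmonic, 1 M) above the reactant at its lowest located minimum at ωB97M-V/def2-TZVP//B3LYP-D3(BJ)/def2-SVP in the gas phase.

B: Keep the geometries and change the method. What then?

A: One set of structures, the saddle point and the minima on both sides as optimised at B3LYP-D3(BJ)/def2-SVP, gives a barrier in electronic energy above the reactant at its lowest located minimum in the gas phase of 6.3 kcal/mol at B3LYP-D3(BJ)/def2-SVP, 8.3 kcal/mol at B3LYP/6-31G(d), 8.5 kcal/mol at M06-2X/6-311+G(d,p), 8.0 kcal/mol at ωB97X-D/def2-TZVP and 8.5 kcal/mol at ωB97M-V/def2-TZVP.

B: And a continuum around the molecule?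

A: First, going from the gas phase to the SMD (solvation model based on density) continuum model of acetonitrile at B3LYP-D3(BJ)/def2-SVP, in electronic energy, moves the barrier, counted from the reactant at its lowest located minimum, by 0.5 kcal/mol: the two values count as about the same. Second, going from the gas phase to the SMD (solvation model based on density) continuum model of toluene at B3LYP-D3(BJ)/def2-SVP, in electronic energy, moves the barrier, counted from the reactant at its lowest located minimum, by 0.1 kcal/mol: the two values count as about the same.

B: Where does the step lead?

A: The step shows a reaction energy of -24.4 kcal/mol in electronic energy between the minima at the two ends of the path at B3LYP-D3(BJ)/def2-SVP in the gas phase. The path has a reaction energy of -28.9 kcal/mol in electronic energy between the minima at the two ends of the path at ωB97M-V/def2-TZVP//B3LYP-D3(BJ)/def2-SVP in the gas phase.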